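A student asks: how high is the barrier to turning the amide bond beside the benzene ring in this molecule? Good question, and we begin with the drawing: `[O:2]=C(N1CCC[C@H]1[C:6]([C:9](=[O:1])[NH:8][c:4]1ccc(cc1)C(=O)OC)=[O:5])C[NH:3]C(=O)c1ccnc2c1cccc2`.

No bond forms or breaks: this is a turn about the carbon-nitrogen bond in an N-aryl amide. The moving part is C9-N8, and every other bond stays in place. The source of the geometries and energies is OrbMol v2 (a neural network potential).

Let us read the groups around that bond. On the carbon side sit O1 and C6. C6 is a carbonyl carbon bearing O5, and the two carbonyl groups stand joined directly. On the nitrogen side sit H8 and C4, and C4 belongs to a benzene ring that carries a methyl ester at the opposite ring position. Beyond C6 the chain enters a five-membered ring at the carbon beside the ring nitrogen. That ring nitrogen holds an acyl group with O2, which leads through a methylene to a second amide nitrogen. This nitrogen bears H3 and a quinoline carbonyl group.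

The drawing leaves several things open. Which atom takes the side of O1 at each end? What happens to the bond and to the nitrogen at the top of the climb? Does anything beside the moving bond turn too? Which partner does O2 meet along the way?

Take the turning atoms first. The side of O1 is held by C4 before the turn and by H8 after the turn. The torsion angle O1-C9-N8-C4 passes from about 10° before the turn to -126° at the saddle and to about 180° after the turn. The dihedral angle O1-C9-N8-H8 reads 100° in the transition structure, against about 170° before the turn and about -5° after the turn. At the transition state both groups on N8 lean away from O1, one on each face of the carbonyl plane. C4-N8 turns as well on the way.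

Now look at the bonds and the nitrogen. At the transition state C9-N8 stands at 1.42 Å; it is 1.35 Å before the turn and 1.35 Å after the turn. At the saddle point the sum of the three bond angles at N8 comes to about 345°; it is 358° before the turn and 360° after the turn. C9-O1 goes from 1.22 Å through 1.20 Å at the saddle to 1.22 Å. C9-C6 goes from 1.54 Å through 1.54 Å at the saddle to 1.53 Å. The twist about C9-C6 (zero when flat) goes from about 40° before the turn to about 60° in the transition state and to about 50° after the turn.

Out along the chain, O2 meets two hydrogens. Before the turn the contact H8···O2 is 2.9 Å, at the transition state 2.3 Å, after the turn 4.1 Å. Before the turn the contact H3···O2 is 2.8 Å, at the saddle point 2.8 Å, after the turn 2.2 Å. The potential stands in for ωB97M-V in def2-TZVPD.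

With the shapes in hand, we return to the student's question. Values are gas-phase electronic energy, counted from the starting form. The answer is a climb of 26.0 kcal/mol to the saddle point. The barrier belongs to one initial conformer. The step ends 8.6 kcal/mol above its start, which leaves a return barrier of 17.4 kcal/mol. Just one of the two paths over the top was followed.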